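The bonds to make in `Clc1cccc([N:4]=[N+:9]=[N-:7])c1.N#C[C:1](C#N)=[CH2:5]>>N#C[C:1]1(C#N)[N:7]=[N:9][N:4](c2cccc(Cl)c2)[CH2:5]1` are N4-C5 and N7-C1. The step drawn here, read from left to right, is a 1,3-dipolar cycloaddition of an azide to an alkene. No two atoms that are bonded on the left come fully apart on the right, which leaves nothing to break. The azide partner is a benzene ring that carries a chlorine and, meta to that chlorine, a chain of three nitrogens. N4 is the nitrogen on the benzene ring, N9 is the middle nitrogen with a formal positive charge, and N7 is the end nitrogen with a formal negative charge. Both links of this chain are drawn as double bonds. The alkene partner is a small molecule of four carbons. C5 is its methylene end, with two hydrogens, and C1 carries two cyano groups and no hydrogen. The new bond N4-C5 ties the methylene end to the nitrogen that bears the benzene ring. The new bond N7-C1 ties the carbon with the two cyano groups to the far end of the chain. C5-C1 drops to a single bond. The product is a neutral five-membered ring, running C1, N7, N9, N4, C5 and back to C1, with its one double bond between N7 and N9. In that ring, N4 has three single bonds: to N9, to C5 and to the benzene ring. C1 has four neighbours: N7, C5 and the two cyano carbons. Barriers are told in electronic energy, at B3LYP-D3(BJ)/def2-SVP; barriers are heights above the separated molecules; the structures are the gas-phase ones throughout, and a solvent model is laid on them in single-point calculations. From a conductor-like polarizable continuum model of acetonitrile to the SMD (solvation model based on density) continuum model of acetonitrile this step's barrier goes from 9.1 kcal/mol to 7.9 kcal/mol, a shift of -1.2 kcal/mol with the change of model. In the class as counted, 647 steps, the shift of the barrier has -1.4 kcal/mol as its median and -1.7 kcal/mol to -1.0 kcal/mol as the span of eight in ten; this step is one of the counted; it lies within that span. With a further step of the class in view, the class's rule gives that step's barrier in the SMD model of acetonitrile as the one in the conductor-like model of acetonitrile less 1.4 kcal/mol; the margin that goes with the estimate is 0.4 kcal/mol (so far does the span reach from its median); no error of a continuum model is in that margin, only the spread of the shift. Worked through for this step, 9.1 kcal/mol less 1.4 kcal/mol equals 7.7 kcal/mol; in the SMD model of acetonitrile the calculation finds 7.9 kcal/mol, and that leaves 0.2 kcal/mol, inside the margin; the barrier in the conductor-like model of acetonitrile, left as it is, lies 1.2 kcal/mol from the value computed in the SMD model of acetonitrile.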